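Methoxy member: `COc1cccc([C:1](=[O:9])[CH2:3][SiH:6](C)C)c1>>COc1cccc([C:1]([O:9][SiH:6](C)C)=[CH2:3])c1`. Formyl member: `C[SiH:6](C)[CH2:3][C:1](c1cccc(C=O)c1)=[O:9]>>C[SiH:6](C)[O:9][C:1](c1cccc(C=O)c1)=[CH2:3]`. The pair shown is made of two reactions of a single class: each time, from left to right as drawn, a 1,3-shift of a silyl group from carbon to oxygen.

Same in both: the reacting atoms C1, O9, C3 and Si6 hang on a benzene ring through C1, and Si6 carries two methyl groups and a hydrogen. Left-hand side of each reaction: a ketone, with C1 double-bonded to O9 and single-bonded to C3, a methylene carbon that holds Si6. Right-hand side of each: a silyl enol ether, where O9 holds Si6 and C3 is a terminal methylene. In both members, Si6-O9 is the new bond, and Si6-C3 is lost. C1-O9 drops to a single bond, and C3-C1 rises to a double bond. The changed group is a ring substituent: the methoxy member has a methoxy group there, bonded through its oxygen, and the formyl member has a formyl group, bonded through its carbon. On both sides of each reaction it stands meta to the ring carbon that holds C1. That ring carbon is next to an atom whose bonds change; the changed group is further off, on neither such an atom nor a neighbour of one.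

Reaction energies are ranked with their signs, the more negative being the lower, and not ranked at 1.0 kcal/mol or less apart; for both members the reaction energy is taken between the reactant and the product, each at its lowest located minimum, right-hand side less left-hand side; the structures of reactants and products were optimised once, at B3LYP-D3(BJ)/def2-SVP, and both levels use them; the reaction energies compared are electronic ones, for the gas phase. For the reaction energy at B3LYP-D3(BJ)/def2-SVP the calculation returns -5.4 kcal/mol for the methoxy member and -6.8 kcal/mol for the formyl member; the formyl member's reaction energy is the lower of the two, by 1.4 kcal/mol. At B3LYP-D3(BJ)/def2-TZVP the reaction energy of the methoxy member is -7.9 kcal/mol and that of the formyl member -9.2 kcal/mol; the two differ by 1.3 kcal/mol, with the formyl member the lower. The formyl member's reaction energy less the methoxy member's equals the energy of an exchange on paper, in which the formyl member's reaction runs forwards and the methoxy member's backwards. The methoxy member's reaction energy shifts by -2.5 kcal/mol between B3LYP-D3(BJ)/def2-SVP and B3LYP-D3(BJ)/def2-TZVP; the formyl member's shifts by -2.4 kcal/mol; the difference between the two changes by 0.1 kcal/mol, from -1.4 kcal/mol to -1.3 kcal/mol. From 185 reactions of this class 196 pairs were formed and counted: signs aside, the median is 2.4 kcal/mol for a reaction energy's shift and 0.5 kcal/mol for a difference's change, and 0.8 kcal/mol bounds the change in eight pairs out of ten; for the 145 pairs that can be ranked at B3LYP-D3(BJ)/def2-SVP, the ranking at B3LYP-D3(BJ)/def2-TZVP is the same in 132, reversed in none and too close to call in 13; this pair was itself counted for the class. In the case of one more pair from this class, take the difference at B3LYP-D3(BJ)/def2-TZVP to be its value at B3LYP-D3(BJ)/def2-SVP: within 0.8 kcal/mol of that value eight times out of ten; in 132 of the 145 ranked pairs the lower member stays the same; one reaction energy alone shifts by 2.4 kcal/mol in the median, at least double the 0.5 kcal/mol of a difference; whether either level is right in itself, these counts do not say. For this pair the rule is off by 0.1 kcal/mol, a miss within the 0.8 kcal/mol that covers eight pairs in ten; and the formyl member keeps the lower reaction energy from B3LYP-D3(BJ)/def2-SVP to B3LYP-D3(BJ)/def2-TZVP.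

How often such an estimate holds was counted on some computed cases of the class; for further cases it may hold less often.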